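We start with the bonds to be made and broken, and we draw them on the board: `CO[C:5](=[CH2:1])[N-:8][N+:9]#[C:4]c1ccc(C)cc1>>CO[C:5]1=[N:8][N:9]=[C:4](c2ccc(C)cc2)[CH2:1]1`. C4-C1 forms, and no bond breaks as drawn. C5-C1 drops to a single bond and N8-C5 rises to a double bond. C4-N9 is drawn triple on the left and double on the right.

Let us read along the chain on the left. C1 is the methylene end, C5 carries the methoxy group, N8 bears the formal minus charge, N9 bears the formal plus charge, and C4 carries the tolyl group. The two ends of that chain, C1 and C4, meet, so a ring closes. The product on the right has a five-membered ring and no formal charges. The step drawn here, read from left to right, is a 1,5-electrocyclisation of an N-vinyl nitrile imine.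

Three things are open for us. How high is the climb to the saddle point? From which point do we count it? And how far does the number move when we change the level or the surroundings?

Unless something else is named, an energy here is an electronic energy at ωB97M-V/def2-TZVP on geometries from B3LYP-D3(BJ)/def2-SVP in the gas phase and a barrier is counted from the reactant at its lowest located minimum. For our step the calculation finds a barrier that comes to 11.9 kcal/mol above the reactant at its lowest located minimum, in electronic energy at ωB97M-V/def2-TZVP//B3LYP-D3(BJ)/def2-SVP in the gas phase.

Now we turn to the starting point of the count. The path from the saddle point ends, on the reactant side, in a minimum of its own. Counting from that minimum, we get a barrier that comes to 10.6 kcal/mol above the minimum at the reactant end of the path, in electronic energy at ωB97M-V/def2-TZVP//B3LYP-D3(BJ)/def2-SVP in the gas phase.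

Next we leave the structures alone and change the way their energies are evaluated. One set of structures, the saddle point and the minima on both sides as optimised at B3LYP-D3(BJ)/def2-SVP, gives a barrier in electronic energy above the reactant at its lowest located minimum in the gas phase of 14.9 kcal/mol at B3LYP-D3(BJ)/def2-SVP, 12.3 kcal/mol at B3LYP-D3(BJ)/6-31G(d), 17.0 kcal/mol at M06-2X/def2-TZVP, 14.7 kcal/mol at ωB97X-D/def2-SVP and 11.9 kcal/mol at ωB97M-V/def2-TZVP. We now hold these values, one at a time, against the level that made the geometries. To begin with, from B3LYP-D3(BJ)/def2-SVP to B3LYP-D3(BJ)/6-31G(d)//B3LYP-D3(BJ)/def2-SVP the barrier, counted from the reactant at its lowest located minimum, falls by 2.6 kcal/mol; both barriers are in electronic energy in the gas phase. Next, from B3LYP-D3(BJ)/def2-SVP to M06-2X/def2-TZVP//B3LYP-D3(BJ)/def2-SVP the barrier, counted from the reactant at its lowest located minimum, rises by 2.1 kcal/mol; both barriers are in electronic energy in the gas phase. Then, from B3LYP-D3(BJ)/def2-SVP to ωB97X-D/def2-SVP//B3LYP-D3(BJ)/def2-SVP the barrier, counted from the reactant at its lowest located minimum, moves by 0.2 kcal/mol: the two values count as about the same; both barriers are in electronic energy in the gas phase.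

Last come the surroundings, and we ask how far they move the number. We take one solvent through both models. Going from the gas phase to a conductor-like polarizable continuum model of acetonitrile at B3LYP-D3(BJ)/def2-SVP, in electronic energy, moves the barrier, counted from the reactant at its lowest located minimum, by 0.4 kcal/mol: the two values count as about the same. In the same way, going from the gas phase to the SMD (solvation model based on density) continuum model of acetonitrile at B3LYP-D3(BJ)/def2-SVP, in electronic energy, moves the barrier, counted from the reactant at its lowest located minimum, by 0.6 kcal/mol: the two values count as about the same. We then take the other solvent through both models. Going from the gas phase to a conductor-like polarizable continuum model of toluene at B3LYP-D3(BJ)/def2-SVP, in electronic energy, moves the barrier, counted from the reactant at its lowest located minimum, by 0.1 kcal/mol: the two values count as about the same. Likewise, going from the gas phase to the SMD (solvation model based on density) continuum model of toluene at B3LYP-D3(BJ)/def2-SVP, in electronic energy, moves the barrier, counted from the reactant at its lowest located minimum, by 0.4 kcal/mol: the two values count as about the same.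

Where does the step lead us? The step has a reaction energy that comes to -45.5 kcal/mol between the minima at the two ends of the path, in electronic energy at B3LYP-D3(BJ)/def2-SVP in the gas phase. The same step has a reaction energy that comes to -56.4 kcal/mol between the minima at the two ends of the path, in electronic energy at ωB97M-V/def2-TZVP//B3LYP-D3(BJ)/def2-SVP in the gas phase.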